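Start with what sits on the reacting atoms. In the diene `C/[CH:4]=[CH:8]/[CH:5]=[CH:1]/Cl` the four-carbon chain runs C4, C8, C5, C1; C4 carries a methyl group and C1 carries chlorine. In the nitroso partner `C[N:3]=[O:6]` the nitrogen N3 carries a methyl group and is doubly bonded to O6. The product `C[C@@H:4]1[CH:8]=[CH:5][C@H:1](Cl)[O:6][N:3]1C` is a six-membered ring. To get there, C4-N3 forms and C1-O6 forms, while C8-C5 rises to a double bond. C4-C8 drops to a single bond, C5-C1 drops to a single bond, and N3-O6 drops to a single bond. At the transition state the reacting atoms form a ring of six atoms, in the exo shape.

Before looking at numbers, the blind forecast. The forecaster reasoned that the nitroso group takes up electrons readily, so that the climb should be easier than for an all-carbon pair. It thought that chlorine and methyl at the chain ends would help uneven bond formation. The forecaster argued that two substituted ends plus the methyl on nitrogen would add some cost, so it expected a value a little above that of a bare nitroso and diene pair. For the reaction energy, the forecaster reasoned that trading two pi bonds for two sigma bonds should pay well. It expected the loss of diene conjugation to trim that gain.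

Convention for these notes: barriers are counted from the separated molecules; unless something else is named they are given in electronic energy, in the gas phase, at ωB97M-V/def2-TZVP//B3LYP-D3(BJ)/def2-SVP. For this saddle point the calculation gives a barrier in electronic energy above the separated molecules at ωB97M-V/def2-TZVP//B3LYP-D3(BJ)/def2-SVP in the gas phase that comes to 20.7 kcal/mol. On the height, the blind forecast of 13.0 kcal/mol for the barrier in electronic energy above the separated molecules at ωB97M-V/def2-TZVP//B3LYP-D3(BJ)/def2-SVP in the gas phase was 7.7 kcal/mol too low. The overall change comes out as a reaction energy of -37.7 kcal/mol in electronic energy between the separate, relaxed molecules of the two sides at ωB97M-V/def2-TZVP//B3LYP-D3(BJ)/def2-SVP in the gas phase. The blind forecast of -27.0 kcal/mol for the reaction energy in electronic energy between the separate, relaxed molecules of the two sides at ωB97M-V/def2-TZVP//B3LYP-D3(BJ)/def2-SVP in the gas phase was 10.7 kcal/mol too high.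

Now the same saddle point in the other kinds of energy. For the zero-point step, going from electronic energy to electronic energy with zero-point energy at B3LYP-D3(BJ)/def2-SVP in the gas phase raises the barrier, counted from the separated molecules, by 2.2 kcal/mol. Next, going from electronic energy to enthalpy at B3LYP-D3(BJ)/def2-SVP in the gas phase raises the barrier, counted from the separated molecules, by 1.1 kcal/mol. Then comes the free-energy step: going from electronic energy to free energy (harmonic, 1 atm) at B3LYP-D3(BJ)/def2-SVP in the gas phase raises the barrier, counted from the separated molecules, by 15.2 kcal/mol. That leaves a barrier in free energy (harmonic, 1 atm) above the separated molecules at ωB97M-V/def2-TZVP//B3LYP-D3(BJ)/def2-SVP in the gas phase that comes to 35.9 kcal/mol.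

Reminder on the low modes after Grimme: each vibration's entropy is placed between that of a harmonic oscillator and that of a free rotor, closer to the rotor the softer the vibration, while zero-point energy and enthalpy stay harmonic. With that treatment I get a barrier in free energy (low modes after Grimme, 1 atm) above the separated molecules at ωB97M-V/def2-TZVP//B3LYP-D3(BJ)/def2-SVP in the gas phase that comes to 36.1 kcal/mol. Last variable is the standard state, and the harmonic number there is a barrier in free energy (harmonic, 1 M) above the separated molecules at ωB97M-V/def2-TZVP//B3LYP-D3(BJ)/def2-SVP in the gas phase that comes to 34.0 kcal/mol.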